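What can be read off before any calculation? In `[N-:3]=[N+:1]=[O:2].C/[CH:4]=[CH:5]/CO>>C[C@H:4]1[O:2][N:1]=[N:3][C@@H:5]1CO`, C4 carries a methyl group and C5 a hydroxymethyl group, while O2 and N3 are the two end atoms of nitrous oxide, on either side of N1. As drawn, from left to right, this step is a 1,3-dipolar cycloaddition of nitrous oxide to an alkene. As drawn, two bonds form, O2-C4 and N3-C5, and a five-membered ring closes through C4, O2, N1, N3 and C5.

What should such a step cost? The forecaster reasoned that linear nitrous oxide had to bend and give up strong multiple bonding to engage the alkene. The forecaster expected a large distortion cost and weak orbital interactions. The forecaster judged the methyl and hydroxymethyl groups to matter only mildly. And what should it return? The forecaster reasoned that the ring would be weak at its oxygen-nitrogen bond. The forecaster argued that strong bonding in nitrous oxide and the carbon-carbon pi bond would be traded for two ordinary sigma bonds. The forecaster concluded that the step would be exothermic.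

A sceptic first asks what any barrier here refers to. Unless something else is named, barriers are counted from the separated molecules and given in electronic energy, in the gas phase, at ωB97M-V/def2-TZVP//B3LYP-D3(BJ)/def2-SVP. The climb comes out as a 27.5 kcal/mol barrier at ωB97M-V/def2-TZVP//B3LYP-D3(BJ)/def2-SVP in the gas phase, in electronic energy, above the separated molecules. The blind forecast of 31.0 kcal/mol for the barrier in electronic energy above the separated molecules at ωB97M-V/def2-TZVP//B3LYP-D3(BJ)/def2-SVP in the gas phase proved 3.5 kcal/mol too high.

Is that the only honest number for this saddle point? Zero-point energy is the vibrational energy that a molecule keeps even in its lowest vibrational state. With it comes a 28.6 kcal/mol barrier at ωB97M-V/def2-TZVP//B3LYP-D3(BJ)/def2-SVP in the gas phase, in electronic energy with zero-point energy, above the separated molecules. Enthalpy is next, with a 27.7 kcal/mol barrier at ωB97M-V/def2-TZVP//B3LYP-D3(BJ)/def2-SVP in the gas phase, in enthalpy, above the separated molecules.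

What of free energy? The calculation reaches a 39.6 kcal/mol barrier at ωB97M-V/def2-TZVP//B3LYP-D3(BJ)/def2-SVP in the gas phase, in free energy (harmonic, 1 atm), above the separated molecules. Does the treatment of the low modes matter? Treating them differently brings a 39.7 kcal/mol barrier at ωB97M-V/def2-TZVP//B3LYP-D3(BJ)/def2-SVP in the gas phase, in free energy (low modes after Grimme, 1 atm), above the separated molecules. And the standard state? The harmonic treatment offers a 37.7 kcal/mol barrier at ωB97M-V/def2-TZVP//B3LYP-D3(BJ)/def2-SVP in the gas phase, in free energy (harmonic, 1 M), above the separated molecules. The low-mode treatment offers a 37.8 kcal/mol barrier at ωB97M-V/def2-TZVP//B3LYP-D3(BJ)/def2-SVP in the gas phase, in free energy (low modes after Grimme, 1 M), above the separated molecules.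

Where does the count begin? The two partners also form a complex, the minimum at the reactant end of the path. From that complex, the calculation finds a 30.7 kcal/mol barrier at ωB97M-V/def2-TZVP//B3LYP-D3(BJ)/def2-SVP in the gas phase, in electronic energy, above the complex of the two partners. The same zero carries a 32.9 kcal/mol barrier at ωB97M-V/def2-TZVP//B3LYP-D3(BJ)/def2-SVP in the gas phase, in free energy (low modes after Grimme, 1 M), above the complex of the two partners.

A further question concerns the distance between the two zeros. Counted from the complex of the two partners the barrier in electronic energy at B3LYP-D3(BJ)/def2-SVP in the gas phase is 4.8 kcal/mol higher than counted from the separated molecules. One caution: in a basis of this size each partner borrows the other's basis functions once the two are close, which lowers the complex and the transition state by a few kcal/mol against the separated molecules (basis-set superposition).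

Where does the step lead? The step shows a reaction energy of -11.7 kcal/mol at ωB97M-V/def2-TZVP//B3LYP-D3(BJ)/def2-SVP in the gas phase, in electronic energy, between the minima at the two ends of the path. It also carries a reaction energy of -5.5 kcal/mol at B3LYP-D3(BJ)/def2-SVP in the gas phase, in electronic energy, between the minima at the two ends of the path. Its two sides show a reaction energy of -15.7 kcal/mol at ωB97M-V/def2-TZVP//B3LYP-D3(BJ)/def2-SVP in the gas phase, in electronic energy, between the separate, relaxed molecules of the two sides. The blind forecast of -11.0 kcal/mol for the reaction energy in electronic energy between the separate, relaxed molecules of the two sides at ωB97M-V/def2-TZVP//B3LYP-D3(BJ)/def2-SVP in the gas phase proved 4.7 kcal/mol too high.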